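Study note, one step. What the forecaster could see: the structures, the bonds that change, the level, the medium and the question asked. What it could not see: any number of the calculation.

The step as drawn: `COC(=O)[C:5]#[N+:7][S-:2].c1cc([C:1]2=[CH:9]CCC2)co1>>COC(=O)[C:5]1=[N:7][S:2][C@@H:9]2CCC[C@:1]12c1ccoc1`.

As drawn, from left to right, this step is a 1,3-dipolar cycloaddition of a nitrile sulfide to an alkene.

Partner A is `COC(=O)[C:5]#[N+:7][S-:2]`, which bears S2, C5 and N7, and partner B is `[CH:9]1=[C:1](c2ccoc2)CCC1`, which bears C1 and C9.

Reading partner A from the left, there is a methyl ester whose carbonyl carbon is bonded to C5. C5 is triple-bonded to N7, and N7 is bonded to S2, with a formal plus on N7 and a formal minus on S2. Partner B is a cyclopentene. Its double bond is C1-C9. C1 also bears a furan ring, joined through a ring carbon, and C9 bears one hydrogen. Two bonds form, C5-C1 and S2-C9. C1-C9 drops to a single bond, and C5-N7 is drawn triple on the left and double on the right. The product has a new five-membered ring of three carbons, one nitrogen and one sulfur, fused to the cyclopentane ring. In the product C1 has four carbon neighbours.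

Now the forecast. The forecaster reasoned that the ester group would pull electron density out of partner A and make it the electron-poor partner. It reasoned that the furyl group would donate into the alkene and make C9 the nucleophilic end. The forecaster expected the soft sulfur S2 to reach toward C9 more deeply than C5 reaches toward the furyl-bearing C1. The S2-C9 distance at the transition state should then be the shorter forming distance, and C5-C1 should stay the longer one.

For the barrier, the forecaster reasoned that nitrile sulfides were reactive and short-lived. It thought this reactivity and the match with the furyl alkene would keep the electronic barrier down. It expected the entropy cost of bringing two molecules together to come on top of that. Last, it expected a strongly exothermic step. The forecaster concluded that the transition state would be early and would resemble the separated reactants.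

Now the calculation. Convention for everything below: barriers are counted from the separated molecules; unless something else is named they are given in free energy (harmonic, 1 atm), in the gas phase, at ωB97M-V/def2-TZVP//B3LYP-D3(BJ)/def2-SVP.

Frontier orbitals go first, one partner at a time. Partner A has the HOMO of partner A at -6.5 eV at B3LYP-D3(BJ)/def2-SVP and the LUMO of partner A at -2.4 eV at B3LYP-D3(BJ)/def2-SVP. Partner B has the HOMO of partner B at -5.7 eV at B3LYP-D3(BJ)/def2-SVP and the LUMO of partner B at -0.5 eV at B3LYP-D3(BJ)/def2-SVP. Crossing the two partners, the gap from the HOMO of partner A to the LUMO of partner B at B3LYP-D3(BJ)/def2-SVP, 6.0 eV, is larger than the gap from the HOMO of partner B to the LUMO of partner A at B3LYP-D3(BJ)/def2-SVP, 3.3 eV.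

Then the energies of the step. From one side of the arrow to the other the calculation has a reaction energy of -38.6 kcal/mol in free energy (harmonic, 1 atm) between the separate, relaxed molecules of the two sides at ωB97M-V/def2-TZVP//B3LYP-D3(BJ)/def2-SVP in the gas phase. Getting over the top takes a barrier of 21.2 kcal/mol in free energy (harmonic, 1 atm) above the separated molecules at ωB97M-V/def2-TZVP//B3LYP-D3(BJ)/def2-SVP in the gas phase. The blind forecast of 18.0 kcal/mol for the barrier in free energy (harmonic, 1 atm) above the separated molecules at ωB97M-V/def2-TZVP//B3LYP-D3(BJ)/def2-SVP in the gas phase came out 3.2 kcal/mol too low.

Next, the geometry along the way. The path runs in one stage. The optimised structure of the transition state has a C5-C1 distance of 2.25 Å at the transition state. The forecast of 2.55 Å for C5-C1 came out 0.30 Å too long. On the sulfur side the same structure has an S2-C9 distance of 2.69 Å. The forecast of 2.35 Å for S2-C9 came out 0.34 Å too short. For comparison, the ring in the product has a C5-C1 distance of 1.54 Å at the product end of the path and an S2-C9 distance of 1.85 Å.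

Now the electrons, with one definition to keep in mind: by bond order is meant the Wiberg bond order in the IAO basis, by charge the IAO charge, at B3LYP-D3(BJ)/def2-SVP. Between the two molecules, partner B has given up 0.04 e of charge at the transition state, and partner A has taken up 0.04 e of charge at the transition state. On the sulfur end the calculation has -0.03 e on S2 at the reactant end of the path and 0.05 e on S2 at the transition state. Across from it stand -0.15 e on C9 at the reactant end of the path and -0.13 e on C9 at the transition state.

Bond by bond, the forming pair shows C5-C1 with a bond order of 0.27 and S2-C9 with a bond order of 0.28. The two drawn multiple bonds show C5-N7 with a bond order of 2.15 and C1-C9 with a bond order of 1.51. C5-C1 has covered 29% of the way to its product bond order, and S2-C9 has covered 29% of the way to its product bond order. S2-C9 and C5-C1 are about equally far along at the transition state, with a synchronicity of 0.99 at the transition state. The two forming bonds have made 29% of their change in bond order on average at the transition state. The blind forecast that the transition state would be early holds: this is an early transition state.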